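Student: How high is the barrier when the hydrogen on the cyano-bearing ring carbon moves over to the neighbouring nitrogen, and what does the transition state look like?

Tutor: Let us begin where a forecaster began who had only the drawn structures and no calculation. The forecaster thought at once of a proton passing across one single bond inside the ring. The starting molecule is `N#C[C@H]1CN=CN1`, and with labels on the reacting atoms the whole step reads `N#C[C@H:6]1CN=C[NH:4]1>>N#C[C-:6]1CN=C[NH2+:4]1`. C6 carries the cyano group and the hydrogen H6, and N4 is its direct neighbour in the five-membered ring. In this step C6-H6 breaks. In the same step N4-H6 forms. The drawn product `N#C[C-:6]1CN=C[NH2+:4]1` carries a formal negative charge on C6 and a formal positive charge on N4. The three reacting atoms form a ring of three at the transition state.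

The forecaster reasoned that this tight triangle would decide the matter. It reasoned that the angle at the hydrogen would have to be bent, and that such an arrangement should be costly for a proton on the move. The forecaster argued that the cyano group would help by taking up the negative charge growing on C6. The forecaster held that the lone pair on N4 would accept the proton reasonably. The forecaster assumed that a product with separated charges and nothing around it to steady them would lie high in energy. The forecaster concluded that the barrier should be that of a hydrogen shift between neighbouring atoms, eased somewhat by the cyano group. The forecaster inferred from the costly product that the transition state should be late. It expected a stretched bond from carbon to hydrogen and a bond from nitrogen to hydrogen that would already be fairly short.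

Now to what the calculation gives, geometry to begin with. On the course of the reaction, the path has a single stage. The hydrogen starts with C6-H6 measuring 1.10 Å at the reactant end of the path. At the saddle point the calculation gives lengths of 1.14 Å for N4-H6 and 1.46 Å for C6-H6 at the transition state. The journey of the hydrogen closes with N4-H6 measuring 1.03 Å at the product end of the path. The saddle point has a single imaginary frequency of 1540i cm-1.

How far have the bonds changed at that point? A word on the bookkeeping is needed: the charges are IAO charges and the bond orders are of Wiberg's kind, in the IAO basis, at B3LYP-D3(BJ)/def2-SVP. By this count the calculation finds N4-H6 with a bond order of 0.55 at the transition state and C6-H6 with a bond order of 0.29. As an average over the pair, the two forming and breaking bonds have made 66% of their change in bond order on average. For the carbon that is left behind, the calculation gives a charge of -0.05 e on C6 at the reactant end of the path and then a charge of -0.25 e on C6 at the transition state.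

Next comes your question about the height. A convention has to be fixed: barriers are counted from the minimum at the reactant end of the path; unless something else is named they are given in electronic energy, in the gas phase, at ωB97M-V/def2-TZVP//B3LYP-D3(BJ)/def2-SVP. The calculation gives a barrier of 77.1 kcal/mol in electronic energy above the minimum at the reactant end of the path at ωB97M-V/def2-TZVP//B3LYP-D3(BJ)/def2-SVP in the gas phase. For the whole step it gives a reaction energy of 54.7 kcal/mol in electronic energy between the minima at the two ends of the path at ωB97M-V/def2-TZVP//B3LYP-D3(BJ)/def2-SVP in the gas phase.

What remains is to go through the guesses one at a time. On the height of the climb: the blind forecast of 57.0 kcal/mol for the barrier in electronic energy above the minimum at the reactant end of the path at ωB97M-V/def2-TZVP//B3LYP-D3(BJ)/def2-SVP in the gas phase came out 20.1 kcal/mol too low. On the bond that the hydrogen makes: the blind forecast of 1.30 Å for N4-H6 at the transition state came out 0.16 Å too long. On the bond that the hydrogen gives up: the forecast of 1.42 Å for C6-H6 came out 0.04 Å too short, which counts as a hit. On the look of the saddle point: the blind forecast that the transition state would be late holds: this is a late transition state.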